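The bonds to be made and broken are named by the labelled atoms of the reaction as drawn: `O=C[C:8]([CH:6]=[CH2:9])=[CH2:4].C1CC[C:7](=[S:3])C1>>O=C[C:8]1=[CH:6][CH2:9][S:3][C:7]2(CCCC2)[CH2:4]1`. The step drawn here, read from left to right, is a hetero-Diels-Alder reaction of a diene with a thiocarbonyl compound. On the left stands `[CH2:9]=[CH:6][C:8](=[CH2:4])C=O`, an open-chain diene: C4 and C9 are its two methylene ends, C8 and C6 its two inner carbons, and C8 alone carries a substituent, a formyl group. C4 is double-bonded to C8, and C6 to C9. The partner `[S:3]=[C:7]1CCCC1` is a five-membered carbocycle whose ring carbon C7 holds a double bond to the sulfur atom S3. On the right stands `O=C[C:8]1=[CH:6][CH2:9][S:3][C:7]2(CCCC2)[CH2:4]1`, a single molecule with a new six-membered ring of five carbons and one sulfur. Two bonds form: C4-C7 joins one methylene end of the diene to the thiocarbonyl carbon, and C9-S3 joins the other methylene end to sulfur. No pair of bonded atoms comes apart. C7-S3 drops to a single bond, as do C4-C8 and C6-C9, and C8-C6 rises to a double bond. C7 now carries S3, C4 and two methylene carbons of the five-membered ring, and it belongs to both rings. By reaction energy is meant the difference between the separate, relaxed molecules of the two sides; both levels are run on one set of geometries, from B3LYP-D3(BJ)/def2-SVP; electronic energies in the gas phase are used throughout. At B3LYP-D3(BJ)/def2-SVP this step's reaction energy is -41.7 kcal/mol; at B3LYP-D3(BJ)/def2-TZVP it is -36.1 kcal/mol, a shift of +5.6 kcal/mol. Among the 160 steps counted for this class, the median shift is +5.4 kcal/mol, with eight of ten between +4.4 kcal/mol and +6.3 kcal/mol; this step is among those counted and lies inside that span. For a further step of this class, the class's rule gives that step's reaction energy at B3LYP-D3(BJ)/def2-TZVP as the one at B3LYP-D3(BJ)/def2-SVP plus 5.4 kcal/mol, usually to within 1.0 kcal/mol (how far that span reaches from its median); such a margin covers the move from one level to the other and says nothing of the error left at the second. Applied to this step, the rule turns -41.7 kcal/mol into -36.3 kcal/mol (plus 5.4 kcal/mol); the value computed at B3LYP-D3(BJ)/def2-TZVP is -36.1 kcal/mol; the difference, 0.2 kcal/mol, is inside the margin; taken over unchanged, the value at B3LYP-D3(BJ)/def2-SVP would lie 5.6 kcal/mol from the one at B3LYP-D3(BJ)/def2-TZVP.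

How often such an estimate holds was counted on some computed cases of the class; for further cases it may hold less often.

This step's reaction energy is better taken from ωB97M-V/def2-TZVP, which on the same geometries gives -43.6 kcal/mol.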